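`C/[N+:5]([CH2-:8])=[CH:4]\C#N.FC(F)(F)C(F)(F)[CH:6]=[CH2:9]`

A methyl group sits on the nitrogen N5 of `C/[N+:5]([CH2-:8])=[CH:4]\C#N`, and that nitrogen has a carbon on each side. On one side is C8, a methylene end with a formal negative charge. On the other is C4, joined to N5 by a double bond and holding one hydrogen and a cyano group, while N5 itself bears the formal positive charge. The three-atom unit C8, N5, C4 therefore has two different ends: one carries hydrogens alone, the other carries the cyano group. The partner `FC(F)(F)C(F)(F)[CH:6]=[CH2:9]` is a terminal alkene with one substituent. C9 is its bare methylene end, and C6 holds one hydrogen and a pentafluoroethyl group. That group has five fluorines on two carbons, and it stands directly on a reacting atom.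

Put the two ends of the three-atom unit onto the two ends of the alkene and a ring has to close. The product as drawn is `C[N:5]1[CH2:8][C@@H:6](C(F)(F)C(F)(F)F)[CH2:9][C@H:4]1C#N`. Reading round its ring gives N5, C8, C6, C9, C4 and back to N5, five atoms in all, one nitrogen and four carbons. C4-C9 forms, C8-C6 forms, and C9-C6 and N5-C4 each drop to a single bond. In this pairing the carbon with the cyano group meets the bare methylene end of the alkene, and the methylene end C8 meets the carbon with the pentafluoroethyl group. The two substituents end up on ring carbons separated by C9. As drawn, the methyl group on N5, the cyano group on C4 and the pentafluoroethyl group on C6 all come through unchanged. C4 and C6 are stereocentres in the product, which carries no formal charges. This step passes through a transition state of endo shape.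

Each number in a solvent rests on single points at the gas-phase geometries, in electronic energy at B3LYP-D3(BJ)/def2-SVP, and is set against the gas phase; the barrier is counted from the complex of the two partners; up to 0.5 kcal/mol counts as about the same. The calculation finds a barrier of 1.8 kcal/mol in the gas phase. In acetonitrile the conductor-like model raises the barrier by 0.8 kcal/mol and SMD raises it by 0.9 kcal/mol. In toluene the conductor-like model raises the barrier by 0.4 kcal/mol and SMD raises it by 0.5 kcal/mol: both count as about the same as in the gas phase. Acetonitrile and toluene leave the barrier about where the other does, 0.4 kcal/mol apart, both in the conductor-like model. Charges are IAO charges. The labelled atoms are the nitrogen N5, the carbons C4 and C8 on either side of it, and the alkene carbons C6 and C9: C4-C9 and C8-C6 form, and C9-C6 and N5-C4 each drop to a single bond. At the transition state the labelled atoms bear about as much charge, signs aside, as at the reactant end of the path. Of every 100 steps computed alike whose labelled atoms bear about as much charge, signs aside, at the transition state, acetonitrile in the conductor-like model lowers the barrier in 48, leaves it about the same in 35 and raises it in 17: this step is one of the 17 with the higher barrier; in SMD acetonitrile raises this step's barrier.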